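I start from the drawing: `CC[N-:8]/[N+:5](C)=[N:4]/C.[CH:9]#[CH:7]>>CC[N:8]1[N:5](C)[N:4](C)[CH:9]=[CH:7]1`. The forecaster thought that N8, N5 and N4 would act as one dipole with the anionic N8 as its nucleophilic end. The step drawn here, read from left to right, is a 1,3-dipolar cycloaddition of an azimine to an alkyne. Partner A is `CC[N-:8]/[N+:5](C)=[N:4]/C`, which bears N4, N5 and N8, and partner B is `[CH:9]#[CH:7]`, which bears C7 and C9.

I read the atoms one by one. N8 carries the ethyl group and the formal negative charge. N5 carries a methyl group and the formal positive charge. N4 carries a methyl group and is doubly bound to N5. On the other side there are just two carbons, C7 and C9, joined by a triple bond and each bearing one hydrogen. Two bonds form: N4-C9 forms, and N8-C7 forms. N4-N5 drops to a single bond. C7 and C9 end up doubly bound. The product is a ring of five atoms, with three nitrogens in a row and two carbons.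

Now I follow the forecast, one thought at a time. The forecaster reasoned that the alkyl groups on all three nitrogens would raise the dipole's occupied orbital. It expected that to help with an alkyne that bears no substituent. It thought that an azimine should be an intrinsically reactive dipole. It also expected the alkyl groups at the two ends to add to the barrier. It concluded with one figure for the barrier from these points.

Next came the look of the transition state. The forecaster reasoned that the closing ring would gain a conjugated circuit of electrons (a mistake, since the product ring is not aromatic) and that the step should release much energy. It expected this strong driving force and the reactive dipole to give an early transition state. Both forming bonds should still be long there. The forecaster argued that the lone pair of N8 would be the main donor, and that N8-C7 should be marginally shorter than N4-C9.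

I turn to the calculation and take one question at a time. The saddle point comes with a single imaginary frequency of 444i cm-1, and the path runs in one stage. The optimised structure has N4-C9 at 2.10 Å at the transition state. The forecast of 2.30 Å for N4-C9 was 0.20 Å too long. The second forming bond stands at N8-C7 at 2.20 Å. The forecast of 2.24 Å for N8-C7 was 0.04 Å too long, which counts as a hit. N8-C7 at the transition state, 2.20 Å, is longer than N4-C9, 2.10 Å. The forecast that N8-C7 would be marginally shorter than N4-C9 does not hold. For scale, the ring in the product has N4-C9 at 1.40 Å at the product end of the path and N8-C7 at 1.45 Å.

Distances alone leave me short of an answer, so I want bond orders too. Charges are IAO charges and bond orders are Wiberg bond orders in the IAO basis, at B3LYP-D3(BJ)/def2-SVP. The saddle point has N4-C9 with a bond order of 0.37 at the transition state and N8-C7 with a bond order of 0.33. Among the bonds already present I find N4-N5 with a bond order of 1.28, N8-N5 with a bond order of 1.32 and C9-C7 with a bond order of 2.54. The two forming bonds have made 32% of their change in bond order on average. The blind forecast that the transition state would be early holds: this is an early transition state. On balance between the two ends, N4-C9 and N8-C7 are about equally far along at the transition state, with a synchronicity of 0.99 at the transition state.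

Next I ask which way the charge has moved. Partner A has given up 0.08 e of charge at the transition state, and partner B has taken up 0.08 e of charge at the transition state. The frontier orbitals come next. The gap from the HOMO of partner A to the LUMO of partner B at B3LYP-D3(BJ)/def2-SVP, 6.5 eV, is smaller than the gap from the HOMO of partner B to the LUMO of partner A at B3LYP-D3(BJ)/def2-SVP, 7.4 eV.

That leaves the energies. For these, barriers are counted from the separated molecules; unless something else is named they are given in electronic energy, in the gas phase, at M06-2X/def2-TZVP//B3LYP-D3(BJ)/def2-SVP. The whole step comes with a reaction energy of -53.3 kcal/mol in electronic energy between the separate, relaxed molecules of the two sides at M06-2X/def2-TZVP//B3LYP-D3(BJ)/def2-SVP in the gas phase. What does it cost to reach the saddle point? The electronic distortion energy of partner B at B3LYP-D3(BJ)/def2-SVP in the gas phase, 9.7 kcal/mol, is smaller than that of partner A, 17.3 kcal/mol. In the balance of costs, the 17.3 kcal/mol of electronic energy to distort partner A, the 9.7 kcal/mol of electronic energy to distort partner B and the electronic interaction energy of -13.2 kcal/mol between them add up to the barrier of 13.8 kcal/mol in electronic energy above the separated molecules at B3LYP-D3(BJ)/def2-SVP in the gas phase. I finish with the barrier itself. Across the methods, the barrier in electronic energy above the separated molecules in the gas phase, always with the saddle point and the minima on both sides as optimised at B3LYP-D3(BJ)/def2-SVP, comes to 13.8 kcal/mol at B3LYP-D3(BJ)/def2-SVP, 17.6 kcal/mol at B3LYP-D3(BJ)/def2-TZVP, 18.2 kcal/mol at ωB97M-V/def2-TZVP, 19.0 kcal/mol at ωB97X-D/6-311+G(d,p) and 18.2 kcal/mol at M06-2X/def2-TZVP. The blind forecast of 14.0 kcal/mol for the barrier in electronic energy above the separated molecules at M06-2X/def2-TZVP//B3LYP-D3(BJ)/def2-SVP in the gas phase was 4.2 kcal/mol too low.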